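Start with what has to be made and broken in `C/[N:2]=[CH:9]/[CH:8]=[CH:4]\[O:1][C:5](=O)c1cccc([N+](=O)[O-])c1>>C[N:2](/[CH:9]=[CH:8]\[CH:4]=[O:1])[C:5](=O)c1cccc([N+](=O)[O-])c1`: N2-C5 forms and O1-C5 breaks. Both bonds end at C5, the carbonyl carbon of an acyl group that also carries a benzene ring with a nitro group.

On the left, C5 is bonded to O1. From O1 a chain runs through C4, C8 and C9 to N2, which carries a methyl group. C4 and C8 share a double bond, and so do C9 and N2. On the right, C5 is bonded to N2, and O1 is the oxygen of an aldehyde at C4. The chain between them has to reorganise as well: N2-C9 drops to a single bond, C9-C8 rises to a double bond, C8-C4 drops to a single bond, and C4-O1 rises to a double bond.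

As drawn, from left to right, this step is a 1,5-shift of an acyl group from oxygen to nitrogen.

The saddle point and the minima on both sides were optimised at B3LYP-D3(BJ)/def2-SVP, and every other level named below is a single point on those geometries. What stays open is how the energy of this step depends on the level. Energies are given in electronic energy at B3LYP-D3(BJ)/def2-SVP in the gas phase, unless something else is named, and a barrier is counted from the reactant at its lowest located minimum.

What does the dispersion term do to the barrier of this step? At B3LYP-D3(BJ)/def2-SVP, in electronic energy, the D3(BJ) dispersion term lowers the barrier, counted from the reactant at its lowest located minimum, by 2.9 kcal/mol.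

What does a change of basis set alone do to this barrier? Set against B3LYP-D3(BJ)/def2-SVP, B3LYP-D3(BJ)/def2-TZVP//B3LYP-D3(BJ)/def2-SVP moves the barrier, counted from the reactant at its lowest located minimum, by 0.4 kcal/mol, which counts as about the same, both in electronic energy in the gas phase.

And a change of functional on the same basis set? Set against B3LYP-D3(BJ)/def2-SVP, PBE0-D3(BJ)/def2-SVP//B3LYP-D3(BJ)/def2-SVP lowers the barrier, counted from the reactant at its lowest located minimum, by 1.8 kcal/mol, both in electronic energy in the gas phase.

How high, then, is the barrier that the acyl group has to pass on its way from oxygen to nitrogen? On the geometries optimised at B3LYP-D3(BJ)/def2-SVP, the saddle point's and those of the minima on both sides, the barrier in electronic energy above the reactant at its lowest located minimum in the gas phase comes to 11.5 kcal/mol at B3LYP-D3(BJ)/def2-SVP, 14.4 kcal/mol at B3LYP/def2-SVP, 11.9 kcal/mol at B3LYP-D3(BJ)/def2-TZVP and 9.7 kcal/mol at PBE0-D3(BJ)/def2-SVP.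

One question remains: how do the two sides of the step stand against each other in energy? Taking the levels in the order used for the barrier, the calculation finds a reaction energy in electronic energy between the separate, relaxed molecules of the two sides at B3LYP-D3(BJ)/def2-SVP in the gas phase that comes to -4.7 kcal/mol. Next stands a reaction energy in electronic energy between the separate, relaxed molecules of the two sides at B3LYP/def2-SVP//B3LYP-D3(BJ)/def2-SVP in the gas phase that comes to -0.6 kcal/mol. Then comes a reaction energy in electronic energy between the separate, relaxed molecules of the two sides at B3LYP-D3(BJ)/def2-TZVP//B3LYP-D3(BJ)/def2-SVP in the gas phase that comes to -4.2 kcal/mol. The last entry is a reaction energy in electronic energy between the separate, relaxed molecules of the two sides at PBE0-D3(BJ)/def2-SVP//B3LYP-D3(BJ)/def2-SVP in the gas phase that comes to -4.9 kcal/mol.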